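How high is the barrier of this step, when one saddle point can be quoted as several numbers?

Look first at what sits on the reacting atoms in `CC1(C)CC(=[S:8])C1.C1CC1[C:6](=[O:1])[O:3][OH:5]>>CC1(C)CC(=[S:8]=[O:5])C1.C1CC1[C:6]([OH:1])=[O:3]`. S8 is doubly bonded to a ring carbon with a methylene group on each side. The ring has four carbon atoms, one of them bearing two methyl groups. In the other molecule, C6 bears a cyclopropyl group, a double bond to O1 and a single bond to O3. O3 is joined to O5, and O5 carries H5. As drawn, S8-O5 forms and H5-O1 forms, while O5-O3 breaks and O5-H5 breaks. O3-C6 rises to a double bond, and C6-O1 drops to a single bond.

The step drawn here, read from left to right, is an oxidation of a thiocarbonyl compound at sulfur to a sulfine (a thiocarbonyl oxide) by a peracid.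

From the structures alone, a forecaster made two guesses. The forecaster reasoned that O5 would be electrophilic because the O5-O3 bond was weak. It reasoned that S8 would attack O5 through a high-lying lone pair. The forecaster expected a low barrier. The forecaster argued that a strong sulfur-oxygen bond and a carboxylic acid oxygen-hydrogen bond would replace a weak peroxide bond and a peracid hydroxyl bond. It expected a strongly downhill step.

Now we need a convention. Unless something else is named, an energy here is an electronic energy at ωB97M-V/def2-TZVP on geometries from B3LYP-D3(BJ)/def2-SVP in the gas phase and a barrier is counted from the separated molecules.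

The calculation finds a barrier that comes to 16.9 kcal/mol above the separated molecules, in electronic energy at ωB97M-V/def2-TZVP//B3LYP-D3(BJ)/def2-SVP in the gas phase. On the height of this saddle point, the blind forecast of 9.0 kcal/mol for the barrier in electronic energy above the separated molecules at ωB97M-V/def2-TZVP//B3LYP-D3(BJ)/def2-SVP in the gas phase lies 7.9 kcal/mol under the calculated value.

Now we can change the kind of energy, one step at a time. Next comes a barrier that comes to 16.2 kcal/mol above the separated molecules, in electronic energy with zero-point energy at ωB97M-V/def2-TZVP//B3LYP-D3(BJ)/def2-SVP in the gas phase.

The enthalpy of activation is the enthalpy difference between the saddle point and the reactants: electronic energy, zero-point energy, thermal energy and a pressure-volume term.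

For this saddle point, the enthalpy column holds a barrier that comes to 16.4 kcal/mol above the separated molecules, in enthalpy at ωB97M-V/def2-TZVP//B3LYP-D3(BJ)/def2-SVP in the gas phase. Free energy brings a barrier that comes to 26.4 kcal/mol above the separated molecules, in free energy (harmonic, 1 atm) at ωB97M-V/def2-TZVP//B3LYP-D3(BJ)/def2-SVP in the gas phase. Treating the low modes after Grimme gives a barrier that comes to 28.6 kcal/mol above the separated molecules, in free energy (low modes after Grimme, 1 atm) at ωB97M-V/def2-TZVP//B3LYP-D3(BJ)/def2-SVP in the gas phase. A change of standard state gives a barrier that comes to 24.5 kcal/mol above the separated molecules, in free energy (harmonic, 1 M) at ωB97M-V/def2-TZVP//B3LYP-D3(BJ)/def2-SVP in the gas phase. With the low modes after Grimme, that standard state gives a barrier that comes to 26.7 kcal/mol above the separated molecules, in free energy (low modes after Grimme, 1 M) at ωB97M-V/def2-TZVP//B3LYP-D3(BJ)/def2-SVP in the gas phase.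

So far, every count has begun at the separated molecules. The two molecules can also form a complex, and the count can start there. From that zero, the calculation has a barrier that comes to 23.5 kcal/mol above the complex of the two partners, in electronic energy at ωB97M-V/def2-TZVP//B3LYP-D3(BJ)/def2-SVP in the gas phase. The same zero gives a barrier that comes to 21.9 kcal/mol above the complex of the two partners, in free energy (low modes after Grimme, 1 atm) at ωB97M-V/def2-TZVP//B3LYP-D3(BJ)/def2-SVP in the gas phase.

Now to where the step leads. The separated molecules show a -46.5 kcal/mol reaction energy between the separate, relaxed molecules of the two sides, in electronic energy at ωB97M-V/def2-TZVP//B3LYP-D3(BJ)/def2-SVP in the gas phase. The blind forecast of -48.0 kcal/mol for the reaction energy in electronic energy between the separate, relaxed molecules of the two sides at ωB97M-V/def2-TZVP//B3LYP-D3(BJ)/def2-SVP in the gas phase lies 1.5 kcal/mol under the calculated value and counts as a hit. The path itself shows a -52.6 kcal/mol reaction energy between the minima at the two ends of the path, in electronic energy at ωB97M-V/def2-TZVP//B3LYP-D3(BJ)/def2-SVP in the gas phase.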